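Which bonds have to be made and which broken when you read this reaction from left to right: `NC(=O)[CH:2]=[CH2:1].Fc1cc(F)cc([C:8](=[O:10])[O:3][OH:7])c1>>NC(=O)[C@H:2]1[CH2:1][O:7]1.Fc1cc(F)cc([C:8]([OH:10])=[O:3])c1`? Start with O7, the oxygen that carries H7. C1-O7 and C2-O7 form and O7-O3 breaks, so O7 ends up on both carbons of the former double bond and a three-membered ring closes. What about H7? O7-H7 breaks and H7-O10 forms. The drawing also shows C1-C2 dropping to a single bond, C8-O10 dropping to a single bond and O3-C8 rising to a double bond. The step drawn here, read from left to right, is an epoxidation of an alkene by a peracid (the Prilezhaev reaction).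

Where does the geometry come from? The saddle point, which has the amide carbonyl group s-trans to the reacting double bond, and the minima on both sides were optimised at B3LYP-D3(BJ)/def2-SVP. Every other level here is a single point on those geometries. So you have two questions. What does each other level do to the barrier? And what barrier does each level give for this one saddle point? The level is B3LYP-D3(BJ)/def2-SVP in the gas phase and the energies are given in electronic energy, unless something else is named; a barrier is counted from the separated molecules.

Take the shifts in turn. Begin with the level that keeps the basis set of the geometry: set against B3LYP-D3(BJ)/def2-SVP, PBE0-D3(BJ)/def2-SVP//B3LYP-D3(BJ)/def2-SVP raises the barrier, counted from the separated molecules, by 3.4 kcal/mol, both in electronic energy in the gas phase. The next level has a different functional and a different basis set: set against B3LYP-D3(BJ)/def2-SVP, M06-2X/6-31G(d)//B3LYP-D3(BJ)/def2-SVP raises the barrier, counted from the separated molecules, by 12.8 kcal/mol, both in electronic energy in the gas phase. Now keep that functional and take another basis set: set against B3LYP-D3(BJ)/def2-SVP, M06-2X/def2-TZVP//B3LYP-D3(BJ)/def2-SVP raises the barrier, counted from the separated molecules, by 15.7 kcal/mol, both in electronic energy in the gas phase. The last level brings a further functional on that same basis set: set against B3LYP-D3(BJ)/def2-SVP, ωB97M-V/def2-TZVP//B3LYP-D3(BJ)/def2-SVP raises the barrier, counted from the separated molecules, by 11.6 kcal/mol, both in electronic energy in the gas phase.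

And the barriers themselves? The geometry's own level gives the step a barrier of 12.4 kcal/mol at B3LYP-D3(BJ)/def2-SVP in the gas phase, in electronic energy, above the separated molecules. In the same order of levels, you then have a barrier of 15.8 kcal/mol at PBE0-D3(BJ)/def2-SVP//B3LYP-D3(BJ)/def2-SVP in the gas phase, in electronic energy, above the separated molecules. Next comes a barrier of 25.2 kcal/mol at M06-2X/6-31G(d)//B3LYP-D3(BJ)/def2-SVP in the gas phase, in electronic energy, above the separated molecules. The step then has a barrier of 28.1 kcal/mol at M06-2X/def2-TZVP//B3LYP-D3(BJ)/def2-SVP in the gas phase, in electronic energy, above the separated molecules. The row closes with a barrier of 24.0 kcal/mol at ωB97M-V/def2-TZVP//B3LYP-D3(BJ)/def2-SVP in the gas phase, in electronic energy, above the separated molecules.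

Now the reaction energies. Again you start from the geometry's own level, with a -49.5 kcal/mol reaction energy at B3LYP-D3(BJ)/def2-SVP in the gas phase, in electronic energy, between the separate, relaxed molecules of the two sides. Then you read a -55.1 kcal/mol reaction energy at PBE0-D3(BJ)/def2-SVP//B3LYP-D3(BJ)/def2-SVP in the gas phase, in electronic energy, between the separate, relaxed molecules of the two sides. Next comes a -56.0 kcal/mol reaction energy at M06-2X/6-31G(d)//B3LYP-D3(BJ)/def2-SVP in the gas phase, in electronic energy, between the separate, relaxed molecules of the two sides. After it stands a -55.1 kcal/mol reaction energy at M06-2X/def2-TZVP//B3LYP-D3(BJ)/def2-SVP in the gas phase, in electronic energy, between the separate, relaxed molecules of the two sides. The calculation ends with a -51.4 kcal/mol reaction energy at ωB97M-V/def2-TZVP//B3LYP-D3(BJ)/def2-SVP in the gas phase, in electronic energy, between the separate, relaxed molecules of the two sides.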